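Bonds to make and break in `C[C:2](C)(/[CH:6]=[CH:7]/c1ccccc1)[O:5][C:9]#[N:8]>>C[C:2](C)=[CH:6][C@@H:7](c1ccccc1)[N:8]=[C:9]=[O:5]`: N8-C7 forms and O5-C2 breaks. Reading the drawing: O5 is bonded to C2, a carbon with two methyl groups, and to C9, the cyano carbon, whose other partner is N8. C7 carries the phenyl ring and is joined to C6 by a double bond. In the same step C2-C6 rises to a double bond and C6-C7 drops to a single bond. C9-O5 also rises to a double bond, and N8-C9 goes from triple to double. The step drawn here, read from left to right, is a [3,3]-sigmatropic rearrangement of an allylic cyanate or thiocyanate to an isocyanate or isothiocyanate. At the saddle point the reacting atoms form a ring of six atoms.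

That saddle point and the minima on both sides were optimised at B3LYP-D3(BJ)/def2-SVP; every other level here is a single point on those geometries. Open questions for later me: how far does each level stand from the geometry's own level, how high is the barrier at each one, and what happens to the reaction energy from level to level? The setting, unless another is named: electronic energy, B3LYP-D3(BJ)/def2-SVP, the gas phase, with a barrier measured from the reactant at its lowest located minimum.

Shifts to begin with, one level at a time. On another basis set, set against B3LYP-D3(BJ)/def2-SVP, B3LYP/6-31G(d)//B3LYP-D3(BJ)/def2-SVP raises the barrier, counted from the reactant at its lowest located minimum, by 1.6 kcal/mol (this shift includes the effect of dropping the dispersion correction); both barriers are in electronic energy in the gas phase. Staying on that basis set, set against B3LYP-D3(BJ)/def2-SVP, B3LYP-D3(BJ)/6-31G(d)//B3LYP-D3(BJ)/def2-SVP moves the barrier, counted from the reactant at its lowest located minimum, by 0.7 kcal/mol: the two values count as about the same; both barriers are in electronic energy in the gas phase. With functional and basis set both changed, set against B3LYP-D3(BJ)/def2-SVP, PBE0-D3(BJ)/def2-TZVP//B3LYP-D3(BJ)/def2-SVP raises the barrier, counted from the reactant at its lowest located minimum, by 1.8 kcal/mol; both barriers are in electronic energy in the gas phase. Back on the geometry's own basis set with another functional, set against B3LYP-D3(BJ)/def2-SVP, ωB97X-D/def2-SVP//B3LYP-D3(BJ)/def2-SVP raises the barrier, counted from the reactant at its lowest located minimum, by 7.3 kcal/mol; both barriers are in electronic energy in the gas phase.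

Now the barriers themselves. On the geometries optimised at B3LYP-D3(BJ)/def2-SVP, the saddle point's and those of the minima on both sides, the barrier in electronic energy above the reactant at its lowest located minimum in the gas phase comes to 8.9 kcal/mol at B3LYP-D3(BJ)/def2-SVP, 10.5 kcal/mol at B3LYP/6-31G(d), 8.2 kcal/mol at B3LYP-D3(BJ)/6-31G(d), 10.7 kcal/mol at PBE0-D3(BJ)/def2-TZVP and 16.2 kcal/mol at ωB97X-D/def2-SVP.

What separates product from reactant? For the step as a whole, the calculation has a reaction energy of -24.1 kcal/mol at B3LYP-D3(BJ)/def2-SVP in the gas phase, in electronic energy, between the reactant and the product, each at its lowest located minimum. Beside it stands a reaction energy of -21.1 kcal/mol at B3LYP/6-31G(d)//B3LYP-D3(BJ)/def2-SVP in the gas phase, in electronic energy, between the reactant and the product, each at its lowest located minimum. Next comes a reaction energy of -21.2 kcal/mol at B3LYP-D3(BJ)/6-31G(d)//B3LYP-D3(BJ)/def2-SVP in the gas phase, in electronic energy, between the reactant and the product, each at its lowest located minimum. Then comes a reaction energy of -24.4 kcal/mol at PBE0-D3(BJ)/def2-TZVP//B3LYP-D3(BJ)/def2-SVP in the gas phase, in electronic energy, between the reactant and the product, each at its lowest located minimum. The fifth entry is a reaction energy of -26.1 kcal/mol at ωB97X-D/def2-SVP//B3LYP-D3(BJ)/def2-SVP in the gas phase, in electronic energy, between the reactant and the product, each at its lowest located minimum.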